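`FC(F)(F)/[CH:4]=[CH:2]/[CH:7]=[CH2:3].O=C[CH:6]=[CH2:5]`

A trifluoromethyl group sits on C4 and a formyl group on C6, each directly on a reacting atom of `FC(F)(F)/[CH:4]=[CH:2]/[CH:7]=[CH2:3].O=C[CH:6]=[CH2:5]>>O=C[C@@H:6]1[CH2:3][CH:7]=[CH:2][C@@H:4](C(F)(F)F)[CH2:5]1`. The diene runs C4, C2, C7, C3 along an open chain, with one double bond between C4 and C2 and another between C7 and C3. C4 carries the trifluoromethyl group and one hydrogen, C3 is a methylene end, and the inner carbons C2 and C7 carry one hydrogen each. The dienophile is acrolein, a small aldehyde: its double bond joins C6, which bears the formyl group, to the methylene end C5. The two molecules join at both ends of the diene: C3-C6 forms and C4-C5 forms. C3-C7 drops to a single bond, C2-C4 drops to a single bond, C6-C5 drops to a single bond, and C7-C2 rises to a double bond. What is new is a ring of six carbons, where C4 and C6 now carry their groups with C5 between them. The transition state in view is the exo one, with formyl as the reference group, and the carbonyl on C6 is s-cis.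

A card (a summary in numbers, counted over reactions of one class) of this reaction's class rests on 50 reactions that we have computed ourselves; each is, as drawn, a Diels-Alder reaction; they all pair itaconic anhydride or a monosubstituted alkene with a 1-substituted or 2-substituted open-chain diene, or a 1,1-disubstituted alkene with a 2-substituted one; where a reaction has more than one path, the card counts the one that puts the dienophile's carbonyl group on its double bond exo (away from the diene's inner carbons) and places the carbon that bears it 1,3 to the diene's substituted carbon on the new ring. All energies here are electronic, at ωB97M-V/def2-TZVP//B3LYP-D3(BJ)/def2-SVP in the gas phase, and a barrier is measured from the separated molecules. The card's median barrier is 16.7 kcal/mol, and eight of ten of its barriers lie between 15.3 kcal/mol and 22.0 kcal/mol. The card checks itself: one member is left out and estimated by the median of the rest, and so each in turn; the mean miss is 2.0 kcal/mol, and for 72% of the members the estimate comes within two kcal/mol. Without this reaction in the count the card's median, its estimate, is 16.7 kcal/mol. This reaction's calculated barrier is 18.1 kcal/mol. That lies inside the span of the card's middle eight tenths. At 1.4 kcal/mol too low, the estimate's miss is smaller than the card's mean error of 2.0 kcal/mol. For the two forming bonds the card keeps two counts: one of the shorter and one of the longer in each reaction; at the saddle point, the shorter forming bond (C4-C5 here): between 2.05 Å and 2.13 Å in eight of ten of the card's reactions, 2.10 Å by the card's estimate, 2.11 Å in the calculation; the longer forming bond (C3-C6 here): between 2.39 Å and 2.50 Å in eight of ten of the card's reactions, 2.45 Å by the card's estimate, 2.49 Å in the calculation.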